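Let us put the ring on the board: `C[CH:3]1[N:7]=[CH:4][CH:6](N)[CH2:5]1`. The forecaster thought at once of a five-membered ring coming apart into two fragments. We can follow that from the drawing. C3 carries a methyl group and is bonded to N7 and to C5. N7 is doubly bonded to C4, C4 is bonded to C6, and C6 carries the amino group and closes the ring through C5. On the product side we draw `N[CH:6]=[CH2:5]` and `C[CH:3]=[N+:7]=[CH-:4]`. Two ring bonds have to go: C6-C4 breaks, and C3-C5 breaks. In the two-carbon fragment, C6-C5 rises to a double bond. In the three-atom fragment, C3-N7 rises to a double bond, and the drawing puts a positive formal charge on N7 and a negative one on C4.

Now the forecaster's line of thought, before we look at any number. The forecaster reasoned that the three-atom fragment is a reactive, energy-rich species, so the splitting of the ring should cost a great deal of energy. The barrier was expected to sit above that cost, as the price of stretching two single bonds in one pericyclic event. The forecaster thought that the amino group on C6 and the methyl group on C3 would help somewhat, but that neither would change the scale of the barrier. Because the fragmentation should run so strongly against the energy, the forecaster expected a product-like transition state with both bonds stretched. On the geometry, the forecaster reasoned from the polarity of the fragments. Read in the direction of ring closure, C5 was expected to bond first to C3, while C6 would join C4 last. For the ring opening, the forecaster concluded that C6-C4 would be the more stretched of the two at the transition state and that C3-C5 would be stretched less.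

So what do the two bonds look like? In the ring, the calculation gives a C6-C4 distance of 1.52 Å at the reactant end of the path and a C3-C5 distance of 1.55 Å. At the saddle point, where the reacting atoms form a ring of five, the calculation gives lengths of 2.54 Å for C6-C4 and 2.29 Å for C3-C5 at the transition state. The mode that carries the molecule over the top has a single imaginary frequency of 437i cm-1, and the path runs in one stage.

Lengths are one way to ask how much of each bond remains; bond orders are another. A word on definitions: charges are IAO charges and bond orders are Wiberg bond orders in the IAO basis, at B3LYP-D3(BJ)/def2-SVP. On that scale the calculation finds that C6-C4 stands at 77% of its change in bond order at the transition state, and that C3-C5 stands at 69% of its change in bond order. For the pair, the two breaking bonds have made 73% of their change in bond order on average. The two bonds that take up double-bond character show a C6-C5 bond order of 1.56 and a C3-N7 bond order of 1.41. We also want to see where charge collects on the carbon that is drawn with the negative formal charge. The calculation gives C4 with a charge of -0.01 e at the reactant end of the path and then C4 with a charge of -0.21 e at the transition state.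

Now we need the energies, and the convention comes with them: energies are given in electronic energy at M06-2X/def2-TZVP//B3LYP-D3(BJ)/def2-SVP in the gas phase, unless something else is named, and a barrier is counted from the minimum at the reactant end of the path. For the products against the ring, the calculation gives a reaction energy of 60.6 kcal/mol in electronic energy between the minima at the two ends of the path at M06-2X/def2-TZVP//B3LYP-D3(BJ)/def2-SVP in the gas phase. For the climb to the saddle point, it gives a barrier of 77.4 kcal/mol in electronic energy above the minimum at the reactant end of the path at M06-2X/def2-TZVP//B3LYP-D3(BJ)/def2-SVP in the gas phase.

We go through the items one at a time. On the position of the transition state: the blind forecast that the transition state would be late holds: the transition state is late. On the bond next to the amino group: the blind forecast of 2.40 Å for C6-C4 at the transition state came out 0.14 Å too short, which counts as a hit. On the bond next to the methyl group: the forecast of 2.10 Å for C3-C5 came out 0.19 Å too short. On the height of the barrier: the blind forecast of 52.0 kcal/mol for the barrier in electronic energy above the minimum at the reactant end of the path at M06-2X/def2-TZVP//B3LYP-D3(BJ)/def2-SVP in the gas phase came out 25.4 kcal/mol too low.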